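I begin with what the forecaster had in front of it. It could see the structures, the bonds that change, the level and the medium. It could see no number of the calculation. I take the same seat and read the drawing first.

The reaction as drawn is `F[C:8]([CH:9]=[CH2:6])=[CH2:1].Fc1cccc(C[CH:2]=[O:4])c1>>Fc1cccc(C[C@@H:2]2[CH2:6][CH:9]=[C:8](F)[CH2:1][O:4]2)c1`. The step drawn here, read from left to right, is a hetero-Diels-Alder reaction of a diene with a heterodienophile. Now the players. Partner A is `[CH2:6]=[CH:9][C:8](=[CH2:1])F`, which bears C1, C6, C8 and C9, and partner B is `[O:4]=[CH:2]Cc1cccc(F)c1`, which bears C2 and O4.

I read partner A first. C6 and C1 are its two ends. C8 carries the fluorine, and C9 carries one hydrogen. Partner B has its carbonyl carbon at C2 and its oxygen at O4. From C2 a methylene leads to a benzene ring that bears a fluorine.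

What must happen? C6-C2 forms. C1-O4 forms. C2-O4 drops to a single bond. C6-C9 and C8-C1 each drop to a single bond. C9-C8 rises to a double bond. The product ring holds six atoms: C2, C6, C9, C8, C1 and O4. I commit to that reading. The path in question is the endo one.

Now the forecaster's thinking, step by step. The forecaster reasoned that the carbonyl group was an unactivated partner. It reasoned that no Lewis acid stood by to help. The fluorine on C8 was mistakenly thought to be a remote perturbation, though it sits on the reacting diene itself. From these points the forecaster guessed one figure for the barrier.

Next came the lengths. The forecaster reasoned that the oxygen end would be the nucleophilic one. It expected the carbonyl carbon to be the electrophilic site. It guessed C6-C2 as the shorter forming bond at the transition state, and it guessed C1-O4 as the long one. The forecaster concluded that one developed bond and one lagging bond would make a central transition state overall.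

Now I open the calculation. First the ground rules. The setting, unless another is named: electronic energy with zero-point energy, B3LYP-D3(BJ)/def2-SVP, the gas phase, with a barrier measured from the separated molecules.

How high is the climb? I start with the other levels. The calculation offers a barrier of 29.8 kcal/mol above the separated molecules, in electronic energy with zero-point energy at M06-2X/def2-TZVP//B3LYP-D3(BJ)/def2-SVP in the gas phase. Beside it stands a barrier of 28.1 kcal/mol above the separated molecules, in electronic energy with zero-point energy at M06-2X/6-311+G(d,p)//B3LYP-D3(BJ)/def2-SVP in the gas phase. Next comes a barrier of 21.5 kcal/mol above the separated molecules, in electronic energy with zero-point energy at B3LYP-D3(BJ)/6-31G(d)//B3LYP-D3(BJ)/def2-SVP in the gas phase. The last figure is a barrier of 22.1 kcal/mol above the separated molecules, in electronic energy with zero-point energy at B3LYP-D3(BJ)/def2-SVP in the gas phase. The blind forecast of 24.0 kcal/mol for the barrier in electronic energy with zero-point energy above the separated molecules at B3LYP-D3(BJ)/def2-SVP in the gas phase lies 1.9 kcal/mol over the calculated value and counts as a hit.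

What makes up that barrier? The 28.0 kcal/mol of electronic energy to distort partner A, the 16.7 kcal/mol of electronic energy to distort partner B and the electronic interaction energy of -24.7 kcal/mol between them add up to the barrier of 20.0 kcal/mol in electronic energy above the separated molecules at B3LYP-D3(BJ)/def2-SVP in the gas phase. Comparing the partners, the electronic distortion energy of partner B at B3LYP-D3(BJ)/def2-SVP in the gas phase, 16.7 kcal/mol, is smaller than that of partner A, 28.0 kcal/mol. And the whole step? It comes to a -21.6 kcal/mol reaction energy between the separate, relaxed molecules of the two sides, in electronic energy with zero-point energy at B3LYP-D3(BJ)/def2-SVP in the gas phase. Now the medium. Going from the gas phase to the SMD (solvation model based on density) continuum model of acetonitrile at B3LYP-D3(BJ)/def2-SVP, in electronic energy, raises the barrier, counted from the separated molecules, by 1.2 kcal/mol. Going from the gas phase to the SMD (solvation model based on density) continuum model of toluene at B3LYP-D3(BJ)/def2-SVP, in electronic energy, raises the barrier, counted from the separated molecules, by 1.1 kcal/mol.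

I turn to the geometry of the saddle point. I take the carbon-carbon bond first. The optimised structure has a C6-C2 distance of 2.01 Å at the transition state. The forecast of 2.05 Å for C6-C2 is 0.04 Å longer than the calculated value and counts as a hit.

Then the carbon-oxygen bond. The same structure has a C1-O4 distance of 2.06 Å. The forecast of 2.55 Å for C1-O4 is 0.49 Å longer than the calculated value.

How far has the electron density moved? Bond orders are Wiberg bond orders in the IAO basis and charges are IAO charges. Partner A has given up 0.21 e of charge at the transition state, and partner B has taken up 0.21 e of charge at the transition state. At the diene end, the calculation assigns -0.35 e on C1 at the reactant end of the path and -0.17 e on C1 at the transition state.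

How far have the bonds come? The bond order of C1-O4 at the transition state, 0.35, is smaller than that of C6-C2, 0.49. The old carbonyl link has a bond order of 1.43 for C2-O4 at the transition state. C6-C2 stands at 50% of its change in bond order, and C1-O4 stands at 35% of its change in bond order. The two forming bonds have made 43% of their change in bond order on average. The step carries a synchronicity of 0.83 at the transition state. Along the path the bonds change in one stage. The blind forecast that the transition state would be central holds: the saddle point is central.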